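`CC[C:6]1=[CH:1][CH2:4]O[CH2:8]1>>CC[c:6]1[cH:1][cH:4]o[cH:8]1.[H][H]`

`Clc1ccccc1[C:6]1=[CH:1][CH2:4]O[CH2:8]1>>Clc1ccccc1-[c:6]1[cH:1][cH:4]o[cH:8]1.[H][H]`

The pair shown is made of two reactions of a single class: from left to right as drawn, a loss of dihydrogen from a five-membered ring (a 1,4-elimination across the ring) each time.

The single change between the two structures is the group on C6: an ethyl group in the ethyl member, a 2-chlorophenyl group in the 2-chlorophenyl member. On the left-hand side of each reaction stands one molecule, a five-membered ring of four carbons and one oxygen: the oxygen links C4 and C8, C4 and C8 each carry two hydrogens, and C1-C6 is the ring's double bond. On the right-hand side stand two molecules: the ring, with one hydrogen on each of C4 and C8, and dihydrogen. For both members the right-hand side has the new bond H4-H8, which the left-hand side lacks; H4-C4 and C8-H8 are lost. Within the ring, C1-C6 drops to a single bond; C4-C1 rises to a double bond; C6-C8 rises to a double bond. The group stands on C6 on both sides, an atom whose two ring bonds change but which carries no hydrogen. C6 is bonded directly to C8, so the group is next to one of the two carbons that lose a hydrogen; C4 lies further off, across C1. In the 2-chlorophenyl member the chlorine sits on the phenyl carbon adjacent to the one bonded to C6.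

What is compared throughout is the reaction energy at B3LYP-D3(BJ)/def2-SVP in the gas phase; a reaction energy is, for both members, the difference between the separate, relaxed molecules of the two sides, left-hand side subtracted from right-hand side; neither kind of energy has structures of its own: structures and harmonic frequencies are those of B3LYP-D3(BJ)/def2-SVP; reaction energies are ranked with their signs, the more negative being the lower, and not ranked at 1.0 kcal/mol or less apart; the conditions behind a free energy are an ideal gas at 1 atm for each molecule, and 298.15 K; one molecule ends as two in both reactions: translation and rotation are gained at the cost of vibration, a gain of entropy that the free energy counts and the electronic energy does not.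

In electronic energy the reaction energy of the ethyl member is 13.9 kcal/mol and that of the 2-chlorophenyl member 12.8 kcal/mol; the 2-chlorophenyl member's reaction energy is the lower of the two, by 1.1 kcal/mol.

The ethyl member's reaction energy in free energy amounts to -0.5 kcal/mol, the 2-chlorophenyl member's to -1.2 kcal/mol; the two differ by 0.7 kcal/mol: too close to call.

The 2-chlorophenyl member's reaction energy less the ethyl member's equals the energy of an exchange on paper, in which the 2-chlorophenyl member's reaction runs forwards and the ethyl member's backwards.

From electronic energy to free energy, -14.4 kcal/mol is the shift of the ethyl member's reaction energy and -14.0 kcal/mol that of the 2-chlorophenyl member's; that takes the difference from -1.1 kcal/mol to -0.7 kcal/mol: a change of 0.4 kcal/mol.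

For 213 pairs from 178 reactions of the class, a pair's difference changes by a median of 0.2 kcal/mol, against 14.7 kcal/mol for a reaction energy alone, both as sizes; in eight pairs out of ten the change is 0.4 kcal/mol or less; ranking is possible in electronic energy for 88 pairs: in free energy the ranking comes out the same in 74, opposite in none, too close to call in 14; this pair was itself counted.

For one more pair from the class, take the difference in free energy to be its value in electronic energy: within 0.4 kcal/mol of that value eight times out of ten; the lower member stays the lower in 74 of 88 pairs that can be ranked; one reaction energy alone shifts by 14.7 kcal/mol in the median, at least double the 0.2 kcal/mol of a difference; the accuracy of the harmonic treatment is not what these counts test.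

In this pair the difference changes by 0.4 kcal/mol, within the rule's 0.4 kcal/mol; the ranking that can be given in electronic energy, with the 2-chlorophenyl member lower, is too close to call in free energy.

How often such an estimate holds was counted on some computed cases of the class; for further cases it may hold less often.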